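`C/[N+:9]([CH2-:7])=[CH:3]/c1ccc(F)cc1.FC(F)(F)[CH:1]=[CH2:5]>>C[N:9]1[CH2:7][C@H:1](C(F)(F)F)[CH2:5][C@@H:3]1c1ccc(F)cc1`

`C/[N+:9]([CH2-:7])=[CH:3]/c1ccc(F)cc1.C[CH:1]=[CH2:5]>>C[N:9]1[CH2:7][C@H:1](C)[CH2:5][C@@H:3]1c1ccc(F)cc1`

Taken from left to right as drawn, the one reaction is a 1,3-dipolar cycloaddition of an azomethine ylide to an alkene and so is the other.

Both reactions start from the same ylide. Its C7 is a methylene end with a formal negative charge, bonded to N9, which has a formal positive charge and carries a methyl substituent of its own. N9 is joined by a double bond to C3, and C3 bears the fluorophenyl ring. The second molecule on the left-hand side is a terminal alkene, with a double bond between C1 and C5. C5 is a plain methylene end, and C1 holds one hydrogen and the group that differs: a trifluoromethyl group in the trifluoromethyl member, a methyl group in the methyl member.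

The right-hand side of each reaction is one molecule, a pyrrolidine, whose ring of five atoms runs N9, C7, C1, C5, C3. Two bonds form, the same two in both members: C3-C5 forms and C7-C1 forms. C3-N9 drops to a single bond, and C1-C5 drops to a single bond. The two formal charges of the ylide are gone from the drawing, and N9 is a neutral ring nitrogen.

The changed group sits directly on C1, an atom whose bonds change. On the left-hand side C1 is an alkene carbon; on the right-hand side it is a ring carbon bonded to C7 and C5. C5 stands between C1 and C3 in the ring.

In the solvent model no structure is relaxed again: reactants and products stand as optimised in the gas phase; the level B3LYP-D3(BJ)/def2-SVP and electronic energy are common to the four reaction energies; a difference of 1.0 kcal/mol or less is too close to call; above that, the lower reaction energy is the more negative or less positive one; a reaction energy is, for both members, the difference between the separate, relaxed molecules of the two sides, left-hand side subtracted from right-hand side.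

Taken in the gas phase, the reaction energy is -69.8 kcal/mol in the trifluoromethyl member's case and -64.6 kcal/mol in the methyl member's, so that the trifluoromethyl member lies 5.2 kcal/mol lower.

In a conductor-like polarizable continuum model of toluene the reaction energy of the trifluoromethyl member is -68.1 kcal/mol and that of the methyl member -62.6 kcal/mol: the trifluoromethyl member is lower in reaction energy by 5.5 kcal/mol.

Subtracting the trifluoromethyl member's reaction energy from the methyl member's gives the energy of a formal exchange: the methyl member's reaction forwards, the trifluoromethyl member's backwards.

Between the gas phase and the conductor-like model of toluene the shifts in reaction energy are +1.7 kcal/mol for the trifluoromethyl member, +2.0 kcal/mol for the methyl member; that takes the difference from +5.2 kcal/mol to +5.5 kcal/mol: a change of 0.3 kcal/mol.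

From 354 reactions of this class 381 pairs were formed and counted: signs aside, the median is 2.3 kcal/mol for a reaction energy's shift and 0.3 kcal/mol for a difference's change, and 0.5 kcal/mol bounds the change in eight pairs out of ten; of 298 pairs with a lower member in the gas phase, that member is still the lower in the conductor-like model of toluene in 288, the other one in none, and the call is too close in 10; this pair is part of that count.

In the case of one more pair from this class, take the difference as it stands in the gas phase and use that value in the conductor-like model of toluene: eight pairs out of ten stay within 0.5 kcal/mol; of the 298 ranked pairs the ranking survives in 288; for a single reaction energy the median shift is 2.3 kcal/mol, two times the difference's 0.3 kcal/mol or more; the counts compare one setting with the other and give no verdict on the continuum model.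

Carried over unchanged, this pair's difference would be off by 0.3 kcal/mol, within the 0.5 kcal/mol allowed; and the trifluoromethyl member keeps the lower reaction energy from the gas phase to the conductor-like model of toluene.

How often such an estimate holds was counted on some computed cases of the class; for further cases it may hold less often.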